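The discussion begins at the reactant end of the path, with the species `C=C(C#N)[CH-][N+]#CC1CCCC1`. Its reacting atoms are labelled in the reaction as drawn: `N#C[C:3](=[CH2:1])[CH-:2][N+:8]#[C:4]C1CCCC1>>N#C[C:3]1=[CH:2][N:8]=[C:4](C2CCCC2)[CH2:1]1`. The step drawn here, read from left to right, is a 1,5-electrocyclisation of a C-vinyl nitrile ylide. Reading along the left-hand structure, C1 is a methylene end joined by a double bond to C3. C3 carries the cyano group and is bonded to C2, a carbon with one hydrogen and a formal negative charge. C2 is bonded to N8, which bears a formal positive charge and is triply bonded to C4, and C4 carries the cyclopentyl group. On the right-hand side stands `N#C[C:3]1=[CH:2][N:8]=[C:4](C2CCCC2)[CH2:1]1`, with the same atoms as the left-hand side. Its new ring has five members, four carbons and one nitrogen. C4-C1 forms and closes that ring, the one new bond in the drawing.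

For the bonds around the ring, the bond orders are of Wiberg's kind, in the IAO basis. As drawn, C3-C1 drops to a single bond and C2-C3 rises to a double bond. C4-N8 is triple on the left and double on the right. The cyano group stays on C3 and the cyclopentyl group stays on C4 in both drawings. What the structures leave open is how high the path runs and where on it the transition state stands; the answers below belong to this one case.

Here, what follows is electronic energy at B3LYP-D3(BJ)/def2-SVP in the gas phase, with each barrier counted from the minimum at the reactant end of the path, wherever nothing else is named. The bond to read along the climb is C4-C1, and once 25% of the stretch of the path in which the bonds change lies behind, the electronic energy at B3LYP-D3(BJ)/def2-SVP in the gas phase has come to 12.5 kcal/mol above the minimum at the reactant end of the path; C4-C1 measures 2.52 Å (bond order 0.27).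

How high is the barrier itself? The calculation gives a barrier of 12.7 kcal/mol above the minimum at the reactant end of the path, in electronic energy at B3LYP-D3(BJ)/def2-SVP in the gas phase. Beside it stands a barrier of 10.0 kcal/mol above the minimum at the reactant end of the path, in electronic energy at ωB97M-V/def2-TZVP//B3LYP-D3(BJ)/def2-SVP in the gas phase.

Where does the transition state lie? The transition state comes at 31% of the stretch of the path in which the bonds change. How far has the bond change come at that point? Judged by how far the bond change has come at the transition state, 24% (under 40% early, over 60% late), the transition state is early; the per cent of the stretch says where it lies on the way, which is another measure. The path has a single stage.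

At what point of the stretch is the new bond half changed? C4-C1 is half changed at 50% of the stretch of the path in which the bonds change.

C4 and C1 remain the atoms to read, and once 76% of the stretch of the path in which the bonds change lies behind, the electronic energy at B3LYP-D3(BJ)/def2-SVP in the gas phase has come to 10.2 kcal/mol below the minimum at the reactant end of the path; C4-C1 measures 1.93 Å (bond order 0.82). At 76% of that stretch the path is not yet at its end: the energy there lies 32.6 kcal/mol above the minimum at the product end of the path. The step has a -42.8 kcal/mol reaction energy between the minima at the two ends of the path, in electronic energy at B3LYP-D3(BJ)/def2-SVP in the gas phase. On the same geometries the more reliable ωB97M-V/def2-TZVP gives this step a reaction energy of -51.1 kcal/mol.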